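`Cl[C:6]1=[CH:4][CH:2]=[CH:3]C1.C[CH:9]=[O:1]>>C[C@H:9]1[C@H:3]2C[C@:6](Cl)([CH:4]=[CH:2]2)[O:1]1`

`Cl[C:6]1=[CH:4][CH:2]=[CH:3]C1.FC(F)(F)[CH:9]=[O:1]>>FC(F)(F)[C@H:9]1[C@H:3]2C[C@:6](Cl)([CH:4]=[CH:2]2)[O:1]1`

The pair shown is made of two reactions of a single class: from left to right as drawn, a hetero-Diels-Alder reaction of a diene with a heterodienophile each time.

The methyl member and the trifluoromethyl member start from one shared molecule on the left-hand side: a five-membered carbon ring with chlorine on C6, drawn double bonds at C4-C6 and C3-C2, and a methylene joining C3 and C6. Beside it stands an aldehyde, with a double bond between C9 and O1 and a hydrogen on C9. The right-hand side of each reaction holds one molecule, a bridged bicycle: C3 and C6 are linked through the methylene, through the two carbons C2 and C4, and through the two atoms C9 and O1.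

Reading across, the right-hand side has two bonds that the left-hand side does not have. C3-C9 forms, and C6-O1 forms. C3-C2 drops to a single bond, C4-C6 drops to a single bond, and C9-O1 drops to a single bond. C2-C4 rises to a double bond.

The one group changed is the group on C9: methyl in the methyl member, trifluoromethyl in the trifluoromethyl member. On the left-hand side it stands directly on the aldehyde carbon C9, an atom whose bonds change. On the right-hand side it stands on that same atom, now in the bridge, bonded to C3 and O1.

Which member has the lower, that is the more negative, reaction energy is said only for differences above 1.0 kcal/mol; both reaction energies are defined alike: the difference between the separate, relaxed molecules of the two sides, with the left-hand side subtracted; the four numbers rest on the structures optimised at B3LYP-D3(BJ)/def2-SVP, on which the harmonic frequencies are computed at the same level; neither the level nor the medium changes: each number is a reaction energy at B3LYP-D3(BJ)/def2-SVP in the gas phase; a molecule's zero-point-corrected energy takes in, beside the electronic energy, the energy that its harmonic vibrations keep at absolute zero.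

The methyl member has a reaction energy of -8.7 kcal/mol in electronic energy, the trifluoromethyl member one of -18.2 kcal/mol; the two differ by 9.5 kcal/mol, with the trifluoromethyl member the lower.

The methyl member's reaction energy in the zero-point-corrected energy amounts to -3.7 kcal/mol, the trifluoromethyl member's to -13.6 kcal/mol: a difference of 9.9 kcal/mol, and the trifluoromethyl member lies lower.

Subtracting the methyl member's reaction energy from the trifluoromethyl member's gives the energy of a formal exchange: the trifluoromethyl member's reaction forwards, the methyl member's backwards.

From electronic energy to the zero-point-corrected energy, +5.0 kcal/mol is the shift of the methyl member's reaction energy and +4.6 kcal/mol that of the trifluoromethyl member's; that takes the difference from -9.5 kcal/mol to -9.9 kcal/mol: a change of 0.4 kcal/mol.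

For 479 pairs from 470 reactions of the class, a reaction energy shifts by 5.2 kcal/mol in the median, a difference by 0.2 kcal/mol (sizes only); eight in ten differences change by 0.4 kcal/mol at most; of 337 pairs with a lower member in electronic energy, that member is still the lower in the zero-point-corrected energy in 329, the other one in none, and the call is too close in 8; that count includes this pair.

If a further pair from the class is to be judged, the difference in electronic energy serves as the estimate in the zero-point-corrected energy, to within 0.4 kcal/mol eight times out of ten; the lower member stays the lower in 329 of 337 pairs that can be ranked; the 0.2 kcal/mol of a difference compares with 5.2 kcal/mol for a reaction energy on its own: at least double; what is measured is the change of the kind of energy, not the error of the harmonic treatment.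

This pair's own difference changes by 0.4 kcal/mol between the two settings, within the rule's 0.4 kcal/mol; the ranking is the same both times: the trifluoromethyl member lies lower in electronic energy and in the zero-point-corrected energy.

How often such an estimate holds was counted on some computed cases of the class; for further cases it may hold less often.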